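A: Take the step as drawn: `CS[C:1]([O:8][CH2:2][C:7](Cl)=[CH2:5])=[S:9]>>CS[C:1](=[O:8])[S:9][CH2:5][C:7](Cl)=[CH2:2]`. The forecaster's first thought was that S9, C1, O8, C2, C7 and C5 should close into one cyclic transition state.

B: Before we go on, what does the drawing itself give us?

A: As drawn, from left to right, this step is a concerted [3,3] rearrangement of an O-allylic thiono compound to the S-allylic thiolo compound. C1 carries the methylthio group, S9 and O8. O8 holds the chain through C2, C2 is joined to C7, C7 bears the chlorine, and C5 is the terminal alkene carbon. S9-C5 forms and O8-C2 breaks in the same step. C1-O8 rises to a double bond and S9-C1 drops to a single bond. On the chain, C2-C7 rises to a double bond and C7-C5 drops to a single bond.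

B: Leave the numbers aside for now. What was the forecaster's view of the exchange?

A: The forecaster reasoned that a thiocarbonyl plus a carbon-oxygen single bond, traded for a carbonyl plus a carbon-sulfur single bond, should leave the product well downhill. It reasoned that a step with that driving force should pass through a somewhat loose transition state.

B: And what of the two bonds that change most plainly?

A: The forecaster argued that large, soft sulfur should keep S9-C5 well beyond a normal carbon-sulfur single bond at the transition state. O8-C2 was expected to be clearly stretched at that point.

B: How high should the climb be?

A: The forecaster reasoned that a typical barrier for this family should be raised by a penalty for the boat path.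

B: And the overall character of the transition state?

A: It judged that bond breaking and bond making should be roughly balanced, so the transition state should be central.

B: Now the calculation. Where do we stand?

A: What follows is electronic energy at ωB97X-D/def2-SVP on geometries from B3LYP-D3(BJ)/def2-SVP in the gas phase wherever nothing else is named, with each barrier counted from the minimum at the reactant end of the path. This step's numbers are for its boat transition state. The saddle point has a single imaginary frequency of 472i cm-1, and the path runs in one stage.

B: How high is the climb?

A: Keeping the structures of the saddle point and of the minima on both sides as B3LYP-D3(BJ)/def2-SVP gave them, the barrier in electronic energy above the minimum at the reactant end of the path in the gas phase is 27.0 kcal/mol at B3LYP-D3(BJ)/def2-SVP, 25.9 kcal/mol at B3LYP-D3(BJ)/def2-TZVP, 28.7 kcal/mol at PBE0-D3(BJ)/def2-TZVP, 32.4 kcal/mol at ωB97X-D/def2-TZVP and 33.4 kcal/mol at ωB97X-D/def2-SVP. The blind forecast of 30.5 kcal/mol for the barrier in electronic energy above the minimum at the reactant end of the path at ωB97X-D/def2-SVP//B3LYP-D3(BJ)/def2-SVP in the gas phase lies 2.9 kcal/mol under the calculated value.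

B: What lies at the far end of the path?

A: For the whole step the calculation has a reaction energy of -11.3 kcal/mol in electronic energy between the minima at the two ends of the path at ωB97X-D/def2-SVP//B3LYP-D3(BJ)/def2-SVP in the gas phase.

B: Now the geometry. How far does the new bond reach?

A: The path ends with S9-C5 measuring 1.84 Å at the product end of the path, and the saddle point has S9-C5 measuring 2.51 Å at the transition state. The forecast of 2.55 Å for S9-C5 is 0.04 Å longer than the calculated value and counts as a hit.

B: And the bond that breaks?

A: The path opens with O8-C2 measuring 1.43 Å at the reactant end of the path, and the saddle point has O8-C2 measuring 1.87 Å at the transition state. On the carbon-oxygen side, the forecast of 2.05 Å for O8-C2 is 0.18 Å longer than the calculated value.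

B: What moves in the imaginary mode?

A: Of the stretching of the two forming and breaking bonds in the imaginary mode, S9-C5 makes up 20%, and of the stretching of the two forming and breaking bonds in the imaginary mode, O8-C2 makes up 80%.

B: What about the electrons?

A: First the convention: by bond order is meant the Wiberg bond order in the IAO basis, by charge the IAO charge, at B3LYP-D3(BJ)/def2-SVP. The saddle point has a bond order of 0.35 for S9-C5 at the transition state and a bond order of 0.45 for O8-C2. Around the ring, the calculation has a bond order of 1.42 for C1-O8 and a bond order of 1.36 for S9-C1. On the chain, the optimised structure has a bond order of 1.33 for C2-C7 and a bond order of 1.50 for C7-C5.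

B: And the charges on the atoms at the ends of those bonds?

A: The oxygen starts with -0.29 e on O8 at the reactant end of the path and stands at -0.38 e on O8 at the transition state. The sulfur starts with -0.20 e on S9 at the reactant end of the path and stands at -0.15 e on S9 at the transition state. The carbon that leaves oxygen starts with -0.05 e on C2 at the reactant end of the path and stands at -0.09 e on C2 at the transition state. The carbon that meets sulfur starts with -0.28 e on C5 at the reactant end of the path and stands at -0.20 e on C5 at the transition state.

B: How far have the two bonds come at the saddle point?

A: S9-C5 stands at 36% of its change in bond order, and O8-C2 stands at 51% of its change in bond order. On average the two forming and breaking bonds stand at 43% of their change in bond order.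

B: And the position of the transition state on the path?

A: The blind forecast that the transition state would be central holds: the transition state is central.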